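In `Fc1c(F)c(F)c([CH2:6][C:3]Cl)c(F)c1F>>Fc1c(F)c(F)c(/[CH:6]=[CH:3]/Cl)c(F)c1F`, with H6-C3 to be made and H6-C6 to be broken, what kind of step is this, and what stands on each side?

As drawn, from left to right, this step is a 1,2-shift of hydrogen in a singlet carbene.

Start with the drawn changes. The new bond is H6-C3 and the one gone is H6-C6, and H6 is the hydrogen in both. C6-C3 rises to a double bond on the product side. On the left stands a benzene ring with five fluorine atoms, which occupy every ring position except one. That remaining ring carbon bears a two-carbon chain. C6 is the chain atom attached directly to the ring, a methylene carbon, and H6 is one of its two hydrogens. C3 is the end of the chain, the carbene carbon: it bears chlorine, and as drawn it has two bonds and no hydrogen. The molecule on the right is an isomer of the one on the left, a chloroalkene in which H6 and chlorine both stand on C3. The drawing fixes the new double bond as trans, with the chlorine on C3 opposite the ring on C6.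

Energies, geometries and harmonic frequencies alike come from B3LYP-D3(BJ)/def2-SVP, gas phase; both reaction energies are taken between the reactant and the product, each at its lowest located minimum, the reactant side's energy being taken off the product side's; throughout this class one molecule becomes another. The electronic reaction energy of this step, -63.1 kcal/mol, becomes -61.4 kcal/mol with zero-point energy: the correction amounts to +1.7 kcal/mol. Every vibration keeps some energy even at absolute zero, its zero-point energy; no molecule is gained or lost here, so the correction reflects stiffer or softer vibrations, not more or fewer of them. Whatever the class, over 14,077 computed steps in which one molecule becomes another, the largest with 26 non-hydrogen atoms, the corrections centre on a median of 0.0 kcal/mol, with four in five between -0.9 kcal/mol and +1.8 kcal/mol; where no class is known, nothing is added to the electronic reaction energy; keep a margin of 1.8 kcal/mol. Among 117 counted steps of this class the median correction is +1.6 kcal/mol; +0.8 kcal/mol to +2.0 kcal/mol holds four in five; this step lies inside that range. Knowing the class sharpens the estimate: add 1.6 kcal/mol to the electronic reaction energy of a further step to reach the one with zero-point energy, margin 0.8 kcal/mol, that range's farthest reach from its median; such a margin covers the correction alone and says nothing of how accurate either reaction energy is. On this step the coarser rule adds nothing: -63.1 kcal/mol against -61.4 kcal/mol computed, 1.7 kcal/mol apart, inside the coarser rule's margin of 1.8 kcal/mol. With the class known, -63.1 kcal/mol plus 1.6 kcal/mol comes to -61.5 kcal/mol, which leaves 0.1 kcal/mol to the computed -61.4 kcal/mol, inside the class's margin of 0.8 kcal/mol; the nearer estimate is the class's.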